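`C[CH:9](C)[C:1]1([Se@@:10](C)=[O:5])CCCC1`

Which hydrogen does the oxygen on selenium take when this molecule falls apart? I start from the structure, `CC(C)[C:1]1([Se@:10](C)=[O:5])CCC[CH2:7]1`. I see a five-membered carbon ring. One ring carbon is C1. It carries Se10 and an isopropyl group. Se10 bears a methyl group and the oxygen O5. Two things must happen. Se10 leaves C1 and keeps its methyl group, and O5 picks up a hydrogen.

Which hydrogen, then? I look at the neighbours of C1. The ring neighbour C7 is a methylene carbon and holds H7. The isopropyl centre C9 is a methine carbon and holds H9. That makes two candidates, so the fork has two arms.

I write the methylene hydrogen path down: `CC(C)[C:1]1([Se@:10](C)=[O:5])CCC[CH2:7]1>>CC(C)[C:1]1=[CH:7]CCC1.C[Se:10][OH:5]`. H7-O5 forms, H7-C7 breaks and C1-Se10 breaks. Se10-O5 drops to a single bond, C7-C1 rises to a double bond, and that double bond stays inside the ring of `CC(C)C1=CCCC1`.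

Now the methine hydrogen path: `C[CH:9](C)[C:1]1([Se@@:10](C)=[O:5])CCCC1>>C[C:9](C)=[C:1]1CCCC1.C[Se:10][OH:5]`. The reactant drawn here and at the top is the mirror image of the one drawn for the methylene hydrogen path, but either enantiomer can take either path. H9-O5 forms, H9-C9 breaks and C1-Se10 breaks. Se10-O5 drops to a single bond, C9-C1 rises to a double bond, and that double bond stands outside the ring of `CC(C)=C1CCCC1`. Both arms give the same selenium product, `C[Se]O`.

So the bonds are of the same kinds, and only the hydrogen and its carbon change. I have three questions. How far has each hydrogen moved at its transition state? How high is each barrier? What tells the two transition states apart?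

I need my measures fixed. Charges are IAO charges and bond orders are Wiberg bond orders in the IAO basis, at B3LYP-D3(BJ)/def2-SVP.

I take the methylene hydrogen path and follow its hydrogen. H7-O5 has covered 40% of the way to its product bond order at the transition state of the methylene hydrogen path, and H7-C7 has covered 42% of the way to its product bond order.

I do the same for the methine hydrogen path. H9-O5 has covered 38% of the way to its product bond order at the transition state of the methine hydrogen path, and H9-C9 has covered 40% of the way to its product bond order.

Now I turn to energies. Energies are given in electronic energy at ωB97M-V/def2-TZVP//B3LYP-D3(BJ)/def2-SVP in the gas phase and a barrier is counted from the reactant at its lowest located minimum, unless something else is named. Both paths start from the same zero, and I can put them side by side. In the calculation, going from the methylene hydrogen path to the methine hydrogen path raises the barrier in electronic energy above the reactant at its lowest located minimum at ωB97M-V/def2-TZVP//B3LYP-D3(BJ)/def2-SVP in the gas phase by 2.4 kcal/mol, from 23.9 kcal/mol to 26.3 kcal/mol. For the fork, the methylene hydrogen path is favoured over the methine hydrogen path, of the paths computed.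

That leaves the transition states. Some features line up across the two arms. The two paths are about the same in the share of its change in bond order that C1-Se10 has made, the charge on C1, the charge on Se10 and the charge on O5, all at the transition state. The transition state is central in both paths.

Does the hydrogen leave its carbon sooner than it reaches oxygen? At the transition state of the methylene hydrogen path, H7-C7 and H7-O5 are about equally far along, and at the transition state of the methine hydrogen path, H9-C9 and H9-O5 are about equally far along.

What differs, then? I check the charges on the moving hydrogen and on the carbon that gives it up. The methylene hydrogen path shows 0.22 e on H7 at the transition state of the methylene hydrogen path and -0.28 e on C7. The methine hydrogen path shows 0.22 e on H9 at the transition state of the methine hydrogen path and -0.13 e on C9.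

Do the products separate the two arms? The reaction energy in electronic energy between the separate, relaxed molecules of the two sides at ωB97M-V/def2-TZVP//B3LYP-D3(BJ)/def2-SVP in the gas phase on the methylene hydrogen path, -0.2 kcal/mol, and that on the methine hydrogen path, -0.5 kcal/mol, are about the same.

One more pair of barriers remains to set down. The barrier in electronic energy above the reactant at its lowest located minimum at B3LYP-D3(BJ)/def2-SVP in the gas phase on the methylene hydrogen path, 15.4 kcal/mol, is lower than that on the methine hydrogen path, 17.7 kcal/mol.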